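`Fc1cccc([N:2]=[N+:5]=[N-:8])c1.FC(F)C[C:4]#[CH:7]`

You need two new bonds here, N2-C4 and N8-C7, and none has to break outright, as the drawing of the reaction shows: `Fc1cccc([N:2]=[N+:5]=[N-:8])c1.FC(F)C[C:4]#[CH:7]>>Fc1cccc(-[n:2]2[n:5][n:8][cH:7][c:4]2CC(F)F)c1`. As drawn, from left to right, this step is a 1,3-dipolar cycloaddition of an azide to an alkyne.

What do you see on the left? In the azide, N2 carries the fluorophenyl ring, N5 stands in the middle and N8 ends the chain. In the alkyne, C7 is the terminal carbon with its hydrogen, and C4 carries the difluoroethyl group. And on the right? N2, N5, N8, C7 and C4 stand in a ring of five atoms, with the fluorophenyl ring on N2 and the difluoroethyl group on C4.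

Where do the structures come from? The saddle point, where the reacting atoms form a ring of five atoms, and the minima on both sides were optimised at B3LYP-D3(BJ)/def2-SVP in the gas phase. Every other level you meet today is a single point on those geometries. Two questions stay open. How high is the barrier at each level? And how far does each number differ from the one at the level of the geometry?

What follows is electronic energy at B3LYP-D3(BJ)/def2-SVP in the gas phase, with each barrier counted from the separated molecules, wherever nothing else is named. What stands between the separated molecules and the saddle point? The calculation finds a barrier of 13.8 kcal/mol in electronic energy above the separated molecules at B3LYP-D3(BJ)/def2-SVP in the gas phase. And the end of the step? Here you read a reaction energy that comes to -71.2 kcal/mol in electronic energy between the separate, relaxed molecules of the two sides at B3LYP-D3(BJ)/def2-SVP in the gas phase.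

Start with the neighbour by name, B3LYP/def2-SVP. On the same geometries you get a barrier of 20.0 kcal/mol in electronic energy above the separated molecules at B3LYP/def2-SVP//B3LYP-D3(BJ)/def2-SVP in the gas phase. Beside it stands a reaction energy that comes to -63.9 kcal/mol in electronic energy between the separate, relaxed molecules of the two sides at B3LYP/def2-SVP//B3LYP-D3(BJ)/def2-SVP in the gas phase. In electronic energy in the gas phase, the change from B3LYP-D3(BJ)/def2-SVP to B3LYP/def2-SVP//B3LYP-D3(BJ)/def2-SVP raises the barrier, counted from the separated molecules, by 6.2 kcal/mol.

What about another functional on the same basis set, PBE0-D3(BJ)/def2-SVP? Here you find a barrier of 13.7 kcal/mol in electronic energy above the separated molecules at PBE0-D3(BJ)/def2-SVP//B3LYP-D3(BJ)/def2-SVP in the gas phase. The end of the step shows a reaction energy that comes to -79.9 kcal/mol in electronic energy between the separate, relaxed molecules of the two sides at PBE0-D3(BJ)/def2-SVP//B3LYP-D3(BJ)/def2-SVP in the gas phase. In electronic energy in the gas phase, the change from B3LYP-D3(BJ)/def2-SVP to PBE0-D3(BJ)/def2-SVP//B3LYP-D3(BJ)/def2-SVP moves the barrier, counted from the separated molecules, by 0.1 kcal/mol: the two values count as about the same.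

Next comes M06-2X/6-31G(d), with a basis set of its own. On those geometries you now have a barrier of 17.7 kcal/mol in electronic energy above the separated molecules at M06-2X/6-31G(d)//B3LYP-D3(BJ)/def2-SVP in the gas phase. With it goes a reaction energy that comes to -76.4 kcal/mol in electronic energy between the separate, relaxed molecules of the two sides at M06-2X/6-31G(d)//B3LYP-D3(BJ)/def2-SVP in the gas phase. In electronic energy in the gas phase, the change from B3LYP-D3(BJ)/def2-SVP to M06-2X/6-31G(d)//B3LYP-D3(BJ)/def2-SVP raises the barrier, counted from the separated molecules, by 3.9 kcal/mol.

Two levels remain, and they share one basis set: ωB97X-D/def2-TZVP and ωB97M-V/def2-TZVP. Take them in that order. The calculation arrives at a barrier of 21.4 kcal/mol in electronic energy above the separated molecules at ωB97X-D/def2-TZVP//B3LYP-D3(BJ)/def2-SVP in the gas phase. For the whole step you have a reaction energy that comes to -69.6 kcal/mol in electronic energy between the separate, relaxed molecules of the two sides at ωB97X-D/def2-TZVP//B3LYP-D3(BJ)/def2-SVP in the gas phase. In electronic energy in the gas phase, the change from B3LYP-D3(BJ)/def2-SVP to ωB97X-D/def2-TZVP//B3LYP-D3(BJ)/def2-SVP raises the barrier, counted from the separated molecules, by 7.6 kcal/mol.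

And the last one? On the same geometries you read a barrier of 19.7 kcal/mol in electronic energy above the separated molecules at ωB97M-V/def2-TZVP//B3LYP-D3(BJ)/def2-SVP in the gas phase. Beside it stands a reaction energy that comes to -70.6 kcal/mol in electronic energy between the separate, relaxed molecules of the two sides at ωB97M-V/def2-TZVP//B3LYP-D3(BJ)/def2-SVP in the gas phase. In electronic energy in the gas phase, the change from B3LYP-D3(BJ)/def2-SVP to ωB97M-V/def2-TZVP//B3LYP-D3(BJ)/def2-SVP raises the barrier, counted from the separated molecules, by 5.9 kcal/mol.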